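This case turns on what can be read from a drawing alone. The forecaster could see the reacting molecules, the product and the bonds that change; it could see no energy, no distance and no other number from the calculation. The reaction as drawn is `c1ccc(O[C:4]([CH:6]=[C:2]=[O:9])=[O:1])cc1.[CH:3]#[CH:8]>>c1ccc(O[c:4]2[cH:6][c:2](=[O:9])[cH:8][cH:3][o:1]2)cc1`. As drawn, from left to right, this step is a [4+2] cycloaddition of an alpha-oxoketene with an alkyne to a 4H-pyran-4-one. Partner A is `[O:9]=[C:2]=[CH:6][C:4](=[O:1])Oc1ccccc1`, which bears O1, C2, C4, C6 and O9, and partner B is `[CH:3]#[CH:8]`, which bears C3 and C8.

The drawing itself settles a good deal. Partner A presents a chain of four atoms, with O1 at one end and C2 at the other: O1 is double-bonded to C4, C4 is joined to C6, and C6 is double-bonded to C2. C2 also carries O9 through a double bond, and C4 also carries the phenoxy group. Partner B is a triple bond between C3 and C8, with one hydrogen on each carbon. Two new bonds are required, as O1-C3 forms and C2-C8 forms. The product holds a six-membered ring with one oxygen in it, and the phenoxy group stays attached to that ring.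

From these structures the forecaster built its estimates. The forecaster reasoned that C2 would be the most electrophilic site of partner A, so C8 should attach there. The forecaster judged that O1 would be a weaker nucleophile. It expected C2-C8 to be the more developed bond at the transition state and O1-C3 to be clearly the longer contact. On the barrier, the forecaster thought that partner B would bring no activating group and that joining two molecules would cost entropy. The forecaster reasoned that both points would push the free-energy barrier up, and that the reactivity of the ketene unit would pull it back. The forecaster argued that the step would run strongly downhill, and that the transition state should then resemble the reactants and be early.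

The calculation can now be taken item by item, starting from the geometry of the transition state. For the carbon-carbon contact, the optimised structure has a C2-C8 distance of 2.06 Å at the transition state; the forecast of 2.05 Å for C2-C8 came out 0.01 Å too short, which counts as a hit. The other forming bond appears as an O1-C3 distance of 2.18 Å. The forecast of 2.65 Å for O1-C3 came out 0.47 Å too long. In the product the two contacts appear as a C2-C8 distance of 1.48 Å at the product end of the path and an O1-C3 distance of 1.36 Å.

Distances alone leave open how much bonding has developed, and that question calls for bond orders. The charges are IAO charges and the bond orders are of Wiberg's kind, in the IAO basis, at B3LYP-D3(BJ)/def2-SVP. The bond order of O1-C3 at the transition state, 0.19, is smaller than that of C2-C8, 0.35. Within partner A the same structure has O1-C4 with a bond order of 1.58 at the transition state, C4-C6 with a bond order of 1.19 and C6-C2 with a bond order of 1.46. The ketene end of that partner shows O9-C2 with a bond order of 1.93, and partner B shows C3-C8 with a bond order of 2.53. How far have the two new bonds come along their own course? C2-C8 has made 33% of its change in bond order, and O1-C3 has made 17% of its change in bond order. On average the two forming bonds stand at 25% of their change in bond order. The blind forecast that the transition state would be early holds: the transition state is early.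

Energies enter from here on, and their convention needs stating: what follows is free energy (low modes after Grimme, 1 M) at ωB97X-D/def2-SVP on geometries from B3LYP-D3(BJ)/def2-SVP in the gas phase wherever nothing else is named, with each barrier counted from the complex of the two partners. The frontier orbitals open this part of the account. Partner A has the HOMO of partner A at -6.7 eV at B3LYP-D3(BJ)/def2-SVP and the LUMO of partner A at -1.9 eV at B3LYP-D3(BJ)/def2-SVP. Partner B has the HOMO of partner B at -8.0 eV at B3LYP-D3(BJ)/def2-SVP and the LUMO of partner B at 1.0 eV at B3LYP-D3(BJ)/def2-SVP. The gap from the HOMO of partner B to the LUMO of partner A at B3LYP-D3(BJ)/def2-SVP, 6.1 eV, is smaller than the gap from the HOMO of partner A to the LUMO of partner B at B3LYP-D3(BJ)/def2-SVP, 7.7 eV. Between the partners at the saddle point, partner B has given up 0.15 e of charge at the transition state, and partner A has taken up 0.15 e of charge at the transition state. The two carbons of partner B can be followed one at a time. The path has -0.20 e on C3 at the reactant end of the path and -0.03 e on C3 at the transition state. For the other carbon of that partner, the same comparison gives -0.21 e on C8 at the reactant end of the path and -0.25 e on C8 at the transition state.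

What does it cost to bring the two partners into the geometry of the saddle point? The electronic distortion energy of partner B at B3LYP-D3(BJ)/def2-SVP in the gas phase, 9.4 kcal/mol, is smaller than that of partner A, 18.4 kcal/mol. Against this cost stands an electronic interaction energy of -10.9 kcal/mol between the two distorted partners at the transition state at B3LYP-D3(BJ)/def2-SVP in the gas phase. The 18.4 kcal/mol of electronic energy to distort partner A, the 9.4 kcal/mol of electronic energy to distort partner B and the electronic interaction energy of -10.9 kcal/mol between them add up to the barrier of 16.9 kcal/mol in electronic energy above the separated molecules at B3LYP-D3(BJ)/def2-SVP in the gas phase. Across the whole step, the calculation arrives at a -40.3 kcal/mol reaction energy in free energy (low modes after Grimme, 1 M) between the minima at the two ends of the path at ωB97X-D/def2-SVP//B3LYP-D3(BJ)/def2-SVP in the gas phase. There remains the climb from the complex, for which the computed value is a barrier of 28.4 kcal/mol in free energy (low modes after Grimme, 1 M) above the complex of the two partners at ωB97X-D/def2-SVP//B3LYP-D3(BJ)/def2-SVP in the gas phase. The blind forecast of 27.0 kcal/mol for the barrier in free energy (low modes after Grimme, 1 M) above the complex of the two partners at ωB97X-D/def2-SVP//B3LYP-D3(BJ)/def2-SVP in the gas phase came out 1.4 kcal/mol too low, which counts as a hit. For steps of this kind the more reliable ωB97M-V/def2-TZVP puts the reaction energy about 6 kcal/mol higher than ωB97X-D/def2-SVP does, which would make it about -34 kcal/mol in free energy for this step.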